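Here is the step as drawn, and I start with its groups: `CS[c:9]1o[cH:8][cH:3][cH:6]1.Fc1cc(F)cc([CH:1]=[O:2])c1>>CS[C@@:9]12O[C@@H:8]([CH:3]=[CH:6]1)[C@@H:1](c1cc(F)cc(F)c1)[O:2]2`.

C9 carries the methylthio group and sits next to the ring oxygen of the furan. C8 is the other carbon beside that oxygen, and it bears a hydrogen. C3 and C6 are the two ring carbons between them. On the other molecule, C1 is the aldehyde carbon. It carries a phenyl ring with two fluorines, and it is double-bonded to O2. So I have two reacting ends on the furan and two on the aldehyde.

The step drawn here, read from left to right, is a hetero-Diels-Alder reaction of a diene with a heterodienophile.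

I commit to the bonds now. Two bonds form: C8-C1 forms, and C9-O2 forms. C3-C6 rises to a double bond. C8-C3 drops to a single bond. C6-C9 drops to a single bond. C1-O2 drops to a single bond. The ring oxygen stays, still joined to C8 and C9, as a bridge in the product.

The geometry comes from one level. The saddle point and the minima on both sides were optimised at B3LYP-D3(BJ)/def2-SVP, in gas phase. At the saddle point the reacting atoms form a ring of six atoms, and the shape is endo. Every other level is a single point on those structures. My questions are plain. How high is the barrier at the geometry's own level? What does each other level give for this saddle point? How far does each value lie from the reference?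

I need a height now. Unless something else is named, barriers are counted from the separated molecules and given in electronic energy, in the gas phase, at B3LYP-D3(BJ)/def2-SVP. The step carries a barrier of 18.1 kcal/mol at B3LYP-D3(BJ)/def2-SVP in the gas phase, in electronic energy, above the separated molecules. I keep the structures and take the next level, where the calculation gives a barrier of 26.4 kcal/mol at B3LYP/6-31G(d)//B3LYP-D3(BJ)/def2-SVP in the gas phase, in electronic energy, above the separated molecules. I add the next single point, with a barrier of 17.5 kcal/mol at B3LYP-D3(BJ)/6-31G(d)//B3LYP-D3(BJ)/def2-SVP in the gas phase, in electronic energy, above the separated molecules. The row ends with a barrier of 13.9 kcal/mol at PBE0-D3(BJ)/def2-SVP//B3LYP-D3(BJ)/def2-SVP in the gas phase, in electronic energy, above the separated molecules.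

Now the far end of the path. Where does the product side stand? At the geometry's own level I find a reaction energy of 7.3 kcal/mol at B3LYP-D3(BJ)/def2-SVP in the gas phase, in electronic energy, between the separate, relaxed molecules of the two sides. I go through the levels in the same order. The next one has a reaction energy of 14.5 kcal/mol at B3LYP/6-31G(d)//B3LYP-D3(BJ)/def2-SVP in the gas phase, in electronic energy, between the separate, relaxed molecules of the two sides. Then I write down a reaction energy of 5.8 kcal/mol at B3LYP-D3(BJ)/6-31G(d)//B3LYP-D3(BJ)/def2-SVP in the gas phase, in electronic energy, between the separate, relaxed molecules of the two sides. I close the row with a reaction energy of -0.6 kcal/mol at PBE0-D3(BJ)/def2-SVP//B3LYP-D3(BJ)/def2-SVP in the gas phase, in electronic energy, between the separate, relaxed molecules of the two sides.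

Back to the barrier, and I set each level against the reference, in the same order. I begin with the single point that has no dispersion term in its name: with B3LYP-D3(BJ)/def2-SVP as the reference, B3LYP/6-31G(d)//B3LYP-D3(BJ)/def2-SVP gives a barrier, counted from the separated molecules, that is 8.3 kcal/mol higher, in electronic energy in the gas phase. I move on to its partner in that basis set: with B3LYP-D3(BJ)/def2-SVP as the reference, B3LYP-D3(BJ)/6-31G(d)//B3LYP-D3(BJ)/def2-SVP moves the barrier, counted from the separated molecules, by no more than 0.6 kcal/mol, in electronic energy in the gas phase: the two values count as about the same. One level remains: with B3LYP-D3(BJ)/def2-SVP as the reference, PBE0-D3(BJ)/def2-SVP//B3LYP-D3(BJ)/def2-SVP gives a barrier, counted from the separated molecules, that is 4.2 kcal/mol lower, in electronic energy in the gas phase.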